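Bonds to make and break, by label, straight off the drawing: `[CH2:7]=[S+:8][O-:6].C/[CH:5]=[CH:1]\C=O>>C[C@@H:5]1[CH2:7][S:8][O:6][C@@H:1]1C=O`. As drawn, from left to right, this step is a 1,3-dipolar cycloaddition of a sulfine (a thiocarbonyl oxide) to an alkene. On the product side C7-C5 forms and O6-C1 forms. No atom leaves either partner, and what is lost is double-bond order: C7-S8 drops to a single bond, and C5-C1 drops to a single bond. On the left stands the sulfine `[CH2:7]=[S+:8][O-:6]`, where C7 is a methylene end on S8, S8 bears the formal plus charge, and O6 bears the formal minus charge. Its partner `C/[CH:5]=[CH:1]\C=O` is an aldehyde with one hydrogen on each alkene carbon, a methyl group on C5 and the formyl group on C1. The right side is the single molecule `C[C@@H:5]1[CH2:7][S:8][O:6][C@@H:1]1C=O`, a ring of five atoms running C5, C7, S8, O6, C1 and back to C5, with no formal charges. C5 and C1 are stereocentres there, each drawn with a defined configuration.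

All energies are electronic energies in the gas phase; reaction energies are differences between the separate, relaxed molecules of the two sides; one set of geometries, optimised at B3LYP-D3(BJ)/def2-SVP, serves both levels. This step's reaction energy is -34.5 kcal/mol at B3LYP/def2-SVP and -41.3 kcal/mol at B3LYP-D3(BJ)/def2-SVP: a shift of -6.8 kcal/mol. For this class (512 counted steps), the median shift is -9.6 kcal/mol and eight of ten fall between -11.6 kcal/mol and -7.4 kcal/mol; this step, one of those counted, lies over that span. Given a further step of the class, the reaction energy at B3LYP-D3(BJ)/def2-SVP is estimated as the one at B3LYP/def2-SVP less 9.6 kcal/mol, give or take 2.2 kcal/mol, that span's farthest reach from its median; what the margin covers is the shift's spread among the counted steps, not the error of either level. This step by the rule: -34.5 kcal/mol less 9.6 kcal/mol comes to -44.1 kcal/mol, where B3LYP-D3(BJ)/def2-SVP gives -41.3 kcal/mol; the two values lie 2.8 kcal/mol apart, outside the margin. The def2-SVP basis is too small for the bonds of oxidised sulfur. This step's reaction energy is better taken from ωB97M-V/def2-TZVP, which on the same geometries gives -33.6 kcal/mol.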